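`C/[CH:2]=[CH:8]/[CH:5]=[CH2:3].CCC/[CH:7]=[N:9]/C`

The bonds to make are C2-C7 and C3-N9, in this step: `C/[CH:2]=[CH:8]/[CH:5]=[CH2:3].CCC/[CH:7]=[N:9]/C>>CCC[C@H:7]1[C@H:2](C)[CH:8]=[CH:5][CH2:3][N:9]1C`. The step drawn here, read from left to right, is a hetero-Diels-Alder reaction of a diene with a heterodienophile. Reading the drawing, C2 carries the methyl group, C7 carries the propyl group and N9 carries a methyl group of its own. Nothing is drawn as breaking outright, but the double bonds have to rearrange: C7-N9 drops to a single bond, C2-C8 drops to a single bond, C5-C3 drops to a single bond, and C8-C5 rises to a double bond. In the product, six atoms make up one ring, in the sequence C7, C2, C8, C5, C3, N9.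

The saddle point and the minima on both sides were optimised at B3LYP-D3(BJ)/def2-SVP, and every other level here is a single point on those structures. At the saddle point the reacting atoms form a ring of six atoms, and the arrangement is exo, with propyl as the reference group. As someone who plans reactions, I want a height for this step and a sense of how much that height depends on the level attached to it. How high is the barrier at each level? What does each level give for the reaction energy? How far does each barrier lie from the one at the level of the geometry?

Unless something else is named, an energy here is an electronic energy at B3LYP-D3(BJ)/def2-SVP in the gas phase and a barrier is counted from the separated molecules. For the structures' own level, the calculation starts with a 19.7 kcal/mol barrier at B3LYP-D3(BJ)/def2-SVP in the gas phase, in electronic energy, above the separated molecules. Next in line comes a 29.8 kcal/mol barrier at B3LYP/6-31G(d)//B3LYP-D3(BJ)/def2-SVP in the gas phase, in electronic energy, above the separated molecules. Beside that entry stands a 30.0 kcal/mol barrier at B3LYP/def2-SVP//B3LYP-D3(BJ)/def2-SVP in the gas phase, in electronic energy, above the separated molecules. Another single point on the same structures brings a 24.1 kcal/mol barrier at M06-2X/def2-TZVP//B3LYP-D3(BJ)/def2-SVP in the gas phase, in electronic energy, above the separated molecules. The list continues with a 20.2 kcal/mol barrier at PBE0-D3(BJ)/def2-TZVP//B3LYP-D3(BJ)/def2-SVP in the gas phase, in electronic energy, above the separated molecules. It closes with a 24.4 kcal/mol barrier at ωB97X-D/6-311+G(d,p)//B3LYP-D3(BJ)/def2-SVP in the gas phase, in electronic energy, above the separated molecules.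

Now the product side of the ledger. The structures' own level gives a reaction energy of -29.3 kcal/mol at B3LYP-D3(BJ)/def2-SVP in the gas phase, in electronic energy, between the separate, relaxed molecules of the two sides. The next two entries are a reaction energy of -17.4 kcal/mol at B3LYP/6-31G(d)//B3LYP-D3(BJ)/def2-SVP in the gas phase, in electronic energy, between the separate, relaxed molecules of the two sides and a reaction energy of -18.7 kcal/mol at B3LYP/def2-SVP//B3LYP-D3(BJ)/def2-SVP in the gas phase, in electronic energy, between the separate, relaxed molecules of the two sides. Then come a reaction energy of -28.7 kcal/mol at M06-2X/def2-TZVP//B3LYP-D3(BJ)/def2-SVP in the gas phase, in electronic energy, between the separate, relaxed molecules of the two sides and a reaction energy of -32.3 kcal/mol at PBE0-D3(BJ)/def2-TZVP//B3LYP-D3(BJ)/def2-SVP in the gas phase, in electronic energy, between the separate, relaxed molecules of the two sides. The list closes with a reaction energy of -31.8 kcal/mol at ωB97X-D/6-311+G(d,p)//B3LYP-D3(BJ)/def2-SVP in the gas phase, in electronic energy, between the separate, relaxed molecules of the two sides.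

Now the gaps in the barrier, taken one level at a time. To begin, going from B3LYP-D3(BJ)/def2-SVP to B3LYP/6-31G(d)//B3LYP-D3(BJ)/def2-SVP, in electronic energy in the gas phase, raises the barrier, counted from the separated molecules, by 10.1 kcal/mol. Next, going from B3LYP-D3(BJ)/def2-SVP to B3LYP/def2-SVP//B3LYP-D3(BJ)/def2-SVP, in electronic energy in the gas phase, raises the barrier, counted from the separated molecules, by 10.3 kcal/mol. Then, going from B3LYP-D3(BJ)/def2-SVP to M06-2X/def2-TZVP//B3LYP-D3(BJ)/def2-SVP, in electronic energy in the gas phase, raises the barrier, counted from the separated molecules, by 4.4 kcal/mol. Going on, going from B3LYP-D3(BJ)/def2-SVP to PBE0-D3(BJ)/def2-TZVP//B3LYP-D3(BJ)/def2-SVP, in electronic energy in the gas phase, moves the barrier, counted from the separated molecules, by 0.5 kcal/mol: the two values count as about the same. Finally, going from B3LYP-D3(BJ)/def2-SVP to ωB97X-D/6-311+G(d,p)//B3LYP-D3(BJ)/def2-SVP, in electronic energy in the gas phase, raises the barrier, counted from the separated molecules, by 4.7 kcal/mol.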